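The question is how high the barrier is for the step `c1cc(ccc1C(F)(F)F)-[c:3]1nc2cc(c(OC)cc2[c:7](OCCCN2CCCCC2)[cH:1]1)OC.[CH3:6]>>O(c1cc2N=[C:3](c3ccc(C(F)(F)F)cc3)[C@@H:1]([C:7](c2cc1OC)OCCCN1CCCCC1)[CH3:6])C`, and how long C1-C6 is at its transition state. The forecaster could see the structures, the bonds that change, the level and the medium. It could see no number of the calculation.

In kind, the step is an addition of a small carbon radical to a ring carbon of a six-membered aromatic ring.

In the substrate C1 carries a hydrogen and lies between C3, which bears the aryl group with the trifluoromethyl group, and C7, which bears the alkoxy chain. In the product C1 also carries the methyl carbon C6. C1-C6 is the new bond, and C1-C7 and C3-C1 drop to single bonds.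

The forecaster reasoned that the closest comparison was methyl radical addition to an arene. It reasoned that a strong new carbon-carbon bond would pay for the disruption of the ring. It thought the cost would be less than for a lone benzene ring because the benzo ring would stay intact. The forecaster expected the radical at C7 to be stabilised by the benzo ring and the alkoxy oxygen, so the addition should be clearly exothermic. It thought the aryl group and the imine nitrogen would slightly favour the mildly nucleophilic methyl radical. The alkoxy donor should offset part of that polar help. It expected the alkoxy chain and the twisted aryl ring to hinder the small methyl radical only slightly. The forecaster concluded that the barrier would be slightly below that for benzene. It expected an early transition state with the forming C1-C6 bond long.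

The neural network potential OrbMol v2 supplied both energies and geometries.

Counting starts at the separated molecules, in gas-phase electronic energy.

For the addition of the methyl radical to the substrate, the calculation gives a barrier that comes to 7.3 kcal/mol. The blind forecast of 7.0 kcal/mol for the barrier lay 0.3 kcal/mol too low. The two sides are separated by a reaction energy of -17.0 kcal/mol between the isolated, relaxed molecules of both sides. The path was followed from a single starting conformer.

Now the geometry. The ring of the substrate has a C1-C7 separation of 1.37 Å in the path's first minimum and a C3-C1 distance of 1.41 Å at the path's start. The same two ring bonds show C1-C7 of length 1.40 Å at the saddle and a C3-C1 distance of 1.44 Å in the transition structure. The computed pair then comes to a C1-C7 distance of 1.49 Å at the end of the path and a C3-C1 distance of 1.51 Å in the path's last minimum. The new bond gives a C1-C6 distance of 1.55 Å at the path's end. Between C1 and the methyl carbon, the calculation places a C1-C6 distance of 2.21 Å at the saddle point. The guess of 2.31 Å for C1-C6 ended up 0.10 Å too long. The potential mimics ωB97M-V with def2-TZVPD. The energy of the separated reactants was raised by four tenths of a kcal/mol, to agree with DFT on like steps.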